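Bonds to make, none; bonds to break, two: in `CO[C:3]1=[C:10](C)[C@@H:9]2[C:1](C)=[CH:5][C@H:4]1[C:2](=O)[O:7]2>>CO[c:3]1[cH:4][cH:5][c:1](C)[cH:9][c:10]1C.O=[C:2]=[O:7]`, C4-C2 and C9-O7 break. The starting molecule is a lactone built on a six-membered carbon ring. Round that ring run C3, C10, C9, C1, C5 and C4, and its two double bonds are drawn at C3-C10 and C5-C1. C4 and C9 are also tied together by a short ester link: C4 carries the carbonyl carbon C2, C2 is joined to the oxygen O7, and O7 sits on C9. C4 and C9 each bear one hydrogen. Next to C4 stand C5, with a hydrogen, and C3, with the methoxy group. Next to C9 stand C1 and C10, each with a methyl group. The ester link leaves as carbon dioxide, where O7-C2 rises to a double bond and C2 holds its two oxygens and nothing else. What stays behind is a benzene ring, in which C4 and C9 each bear a hydrogen and no link.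

For this reaction's class there is a card (a summary in numbers, counted over reactions of one class), made from 47 reactions that we computed ourselves; as drawn, each is a retro-Diels-Alder loss of carbon dioxide from the bicyclic adduct of a 2-pyrone and an alkyne; all of them start from the adduct of 2-pyrone, or a 2-pyrone with one group at position 3, 4, 5 or 6, and a disubstituted alkyne; they have 11 to 15 non-hydrogen atoms in all. The setting: electronic energy, ωB97M-V/def2-TZVP//B3LYP-D3(BJ)/def2-SVP, the gas phase; a barrier is measured from the minimum at the reactant end of the path. From 16.9 kcal/mol to 21.3 kcal/mol run the middle eight tenths of the card's barriers; the median of all is 19.2 kcal/mol. As an estimate for a member left out, the median of the others has a mean absolute error of 1.9 kcal/mol; for 68% of the members it lies within two kcal/mol. For this reaction the estimate, the median of the other members, is 19.3 kcal/mol. The calculation on this reaction itself puts the barrier at 15.7 kcal/mol. Against the card's middle eight tenths this barrier lies under the span's lower end. The estimate missed by 3.6 kcal/mol, too high; that is larger than the card's mean error of 1.9 kcal/mol. At the saddle point, C4-C2 spans 1.67 Å to 1.81 Å over the card's middle eight tenths, is estimated at 1.74 Å and calculated at 1.68 Å; C9-O7 spans 1.88 Å to 1.96 Å over the card's middle eight tenths, is estimated at 1.93 Å and calculated at 1.93 Å.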